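Start with the drawing and read off what sits at the reacting atoms: `C[N:4](O)[C:1](=O)O.C[CH2:7]C>>C[CH:7](C)[C:1](=O)O.C[NH:4]O`. The steps classed with this one are steps that start from two molecules, taken from a public data set and computed anew; they share one pattern of bonds with it: a carbon-carbon bond forms, a hydrogen-nitrogen bond forms, a carbon-hydrogen bond breaks and a carbon-nitrogen bond breaks. The class takes in which changing bonds share an atom and leaves out all else in a structure; in size the members go up to 10 non-hydrogen atoms.

Now to this step. What have you got on the left? One molecule is a carbamic acid. Its carbon C1 carries a doubly bonded oxygen and a hydroxy group, and its third bond runs to N4. And N4 itself? It carries a methyl group and a hydroxy group, and you see no hydrogen on it as drawn. The other molecule is propane. Which of its atoms react? Look at C7, the middle carbon: it carries two methyl groups and two hydrogens, and H7 is one of those hydrogens.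

Which bonds change? Two break and two form. N4-C1 breaks, and C7-H7 breaks. C7-C1 forms, and H7-N4 forms. At the saddle point C7, C1, N4 and H7 form a ring of four atoms.

What stands on the right? The new C7-C1 bond gives isobutyric acid, in which C7 bears two methyl groups, one hydrogen and the carboxyl group. The new H7-N4 bond gives a hydroxylamine, in which N4 bears the former H7, a methyl group and a hydroxy group.

The two barriers told here count from the separated molecules; in this class two molecules meet at the saddle point; all at B3LYP-D3(BJ)/def2-SVP, geometries and harmonic frequencies too, as ideal gases at 298.15 K and 1 atm each. A free energy of activation holds more than the electronic barrier: the changes in zero-point energy and thermal enthalpy, and the entropy change times minus the temperature. For this step the calculation gives 72.0 kcal/mol in electronic energy and 81.9 kcal/mol in free energy: its correction is +9.9 kcal/mol. At the saddle point the two partners travel and tumble as one body; the free motion that is lost shows in the entropy term, +12.8 kcal/mol by itself. In the 130 steps counted for this class the median correction is +9.7 kcal/mol, four in five from +8.3 kcal/mol to +11.2 kcal/mol; this step's correction lies inside that range. For a further step of the class: its electronic barrier plus 9.7 kcal/mol, margin 1.5 kcal/mol: enough in at least four of five counted steps. 72.0 kcal/mol plus 9.7 kcal/mol makes 81.7 kcal/mol; computed: 81.9 kcal/mol; the gap, 0.2 kcal/mol, lies inside the margin.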